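Take the drawing and read the groups at the reacting atoms off it: `C/[CH:2]=[C:6](/C)N.[H]/N=[CH:1]\[O:8]C>>[H]/N=[CH:1]\[C:6](C)(N)[CH:2](C)[O:8]C`. The bonds that change in this step: a carbon-carbon bond forms, a carbon-oxygen bond forms, a carbon-oxygen bond breaks and a carbon-carbon double bond becomes a single bond; the members of its class, steps that start from two molecules, drawn from a public data set and recomputed here, share this pattern. In the steps of one class the same bonds change and the same ones share an atom; the members have at most 10 non-hydrogen atoms.

What sits on the alkene, `C/[CH:2]=[C:6](/C)N`? Its carbon C2 bears a methyl group and a hydrogen, and its carbon C6 bears a methyl group and an amino group. And the partner, `[H]/N=[CH:1]\[O:8]C`? Its carbon C1 bears a hydrogen, is double-bonded to a nitrogen that carries a hydrogen of its own, and is singly bonded to O8, the oxygen of a methoxy group. Which atoms are involved? C1 and O8 are neighbours in one molecule, and C6 and C2 are neighbours in the other. C1-C6 forms and O8-C2 forms. C1-O8 breaks, and C6-C2 drops to a single bond. At the saddle point, the reacting atoms C1, C6, C2 and O8 form a ring of four atoms. What is new in the product, `[H]/N=[CH:1]\[C:6](C)(N)[CH:2](C)[O:8]C`? C6 holds C1 beside its methyl and amino groups, C2 holds the methoxy group beside its methyl group and hydrogen, and C1 holds C6 in place of O8.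

One level throughout, B3LYP-D3(BJ)/def2-SVP, geometries and harmonic frequencies included; 298.15 K, ideal gases at 1 atm each; in this class two molecules meet at the saddle point; each barrier is taken from the separated molecules. To reach a free energy of activation the electronic barrier is corrected for zero-point energy, for thermal enthalpy and, through minus the temperature times its change, for entropy. For this step the calculation gives 61.8 kcal/mol in electronic energy and 74.0 kcal/mol in free energy: its correction is +12.2 kcal/mol. +13.1 kcal/mol is the entropy term by itself: where two molecules moved and turned freely, one unit does so at the saddle point, and the rest has become vibration. 170 steps of the class are counted: their median correction is +12.6 kcal/mol, and four of five run from +9.8 kcal/mol to +14.2 kcal/mol; this step's correction lies inside that range. On a further step of the class add 12.6 kcal/mol to the electronic barrier and keep a margin of 2.8 kcal/mol: that held in at least four of five counted steps. Here: 74.4 kcal/mol by the sum, 74.0 kcal/mol by the calculation: 0.4 kcal/mol apart, inside the margin.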